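Notes to self on the shift `[H]/N=[CH:5]/[O:4]/[CH:6]=[CH:3]/C>>[H]/N=[CH:5]/[CH:3](C)[CH:6]=[O:4]`. Start with what sits where in `[H]/N=[CH:5]/[O:4]/[CH:6]=[CH:3]/C`. C5 is an imine carbon: it carries a double bond to an N-H nitrogen, one hydrogen, and a single bond to O4. O4 bridges to C6, the inner carbon of a vinyl unit. C6 is doubly bonded to C3, and C3 carries the methyl group. In `[H]/N=[CH:5]/[CH:3](C)[CH:6]=[O:4]` the imine carbon has moved over to C3, which still has its methyl, and C6 is now an aldehyde carbon.

Bond bookkeeping from the drawings. C5-C3 forms. C5-O4 breaks. C6-O4 rises to a double bond. C6-C3 drops to a single bond. The reacting atoms C5, O4, C6 and C3 make a ring of four atoms at the transition state.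

What would one say with only the structures in hand? The forecaster reasoned that a carbon fragment migrating in this way should lack smooth orbital overlap, so it expected a costly climb. The forecaster thought the imine nitrogen could support positive or radical character on C5 as the bond to oxygen stretches. It reasoned that the freed oxygen would take on carbonyl character, so the step should look like a heterolytic stretch with recombination at C3 and no separate intermediate. From this the forecaster concluded that C5-O4 would change before C5-C3. It expected a central transition state, and it expected the staggered bond changes to give a path in two stages through one saddle point.

Now the calculation. Conventions to keep straight: what follows is electronic energy at B3LYP-D3(BJ)/def2-SVP in the gas phase wherever nothing else is named, with each barrier counted from the minimum at the reactant end of the path. Also, bond orders are Wiberg bond orders in the IAO basis and charges are IAO charges.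

Walk the path from the reactant end, watching the gap between C5 and C3 and the bond from C5 to O4. 1% into the stretch of the path in which the bonds change, the electronic energy at B3LYP-D3(BJ)/def2-SVP in the gas phase stands at 22.4 kcal/mol above the minimum at the reactant end of the path; C5-C3 is 2.38 Å long (bond order 0.04), C5-O4 is 1.41 Å long (0.96).

Next thing to look at is the product side of the summit, with the same two contacts in view. 76% into that stretch the energy stands at 35.8 kcal/mol; C5-C3 is 1.83 Å long (bond order 0.82), C5-O4 is 2.05 Å long (0.13).

How high is the top? The saddle point gives a 60.0 kcal/mol barrier in electronic energy above the minimum at the reactant end of the path at B3LYP-D3(BJ)/def2-SVP in the gas phase. A single-point check on the same geometry returns a 61.5 kcal/mol barrier in electronic energy above the minimum at the reactant end of the path at ωB97M-V/def2-TZVP//B3LYP-D3(BJ)/def2-SVP in the gas phase. On the height, the blind forecast of 42.0 kcal/mol for the barrier in electronic energy above the minimum at the reactant end of the path at B3LYP-D3(BJ)/def2-SVP in the gas phase was 18.0 kcal/mol too low.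

Where along the bond changes does the summit sit? The blind forecast that the transition state would be central holds: judged by how far the bond changes have come, the transition state is central.

Now the sequence of the two bonds at C5. The forecast that C5-O4 would change before C5-C3 along the path stays open: the calculation does not settle it.

That leaves the shape of the path: the forecast that the path would run in two stages does not hold: the path has a single stage.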